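The forecaster could see the two drawn structures, the list of bonds that change, and the level and medium of the calculation; it could see no number from that calculation. The reactant is `C[CH:2](C)[N@@+:3](C)(N)/C(N)=[C-:8]/N`. In it the positively charged N3 carries the isopropyl carbon C2, a methyl group and an amino group, and it is bonded to an alkene carbon whose neighbour is the formally negative C8. The product is `C[CH:2](C)/[C:8](N)=C(/N)[N:3](C)N`, drawn with no formal charges. Between the two pictures C2-N3 breaks and C2-C8 forms, and the reacting atoms make up a ring of four at the saddle point.

From the structures the forecaster expected a large driving force, since it reasoned that a pair of opposite formal charges is replaced by an ordinary bond between carbons. The forecaster argued that the two methyl groups on C2 should stabilise whatever positive or radical character appears there as the bond to nitrogen stretches. The forecaster pictured C8 as a nucleophilic receiver for the departing carbon. The forecaster also thought that the geometry of the shift would be awkward for a tight cyclic arrangement, so it expected a barrier to remain despite the driving force. On the lengths, the forecaster expected the bond to nitrogen to be well stretched and the new contact between carbons to be still long. On the position, the forecaster reasoned that the driving force should keep the transition state from being late, and it reasoned that the need to break one bond before C8 can engage should keep it from being very early. Its guess was therefore central.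

The geometry comes before the energies. The calculation places C2-C8 at 2.53 Å and C2-N3 at 2.26 Å at the transition state. On what the further quantities mean: the bond orders are of Wiberg's kind, in the IAO basis and the charges are IAO charges, at B3LYP-D3(BJ)/def2-SVP on the data set's geometries. The calculation gives a C2-C8 bond order of 0.37 at the transition state and a C2-N3 bond order of 0.32. On how far each has come: C2-C8 has made 35% of its change in bond order, and C2-N3 has made 64% of its change in bond order. On the pair: the two forming and breaking bonds have made 50% of their change in bond order on average. The charges at the three reacting atoms come out as a charge of -0.18 e on C8, a charge of 0.00 e on C2 and a charge of -0.04 e on N3.

The question of height needs a convention: barriers are counted from the reactant as the data set optimised it on its own; unless something else is named they are given in electronic energy, in the gas phase, at B3LYP-D3/TZVP. The energies are the RGD1 data set's own, at B3LYP-D3/TZVP; the set assigned the saddle point to this reaction with a trained classifier and reports no path followed from it at a DFT level; bond orders and charges are ours, at B3LYP-D3(BJ)/def2-SVP on the data set's geometries. For the forward step the calculation gives a barrier of 39.5 kcal/mol in electronic energy at B3LYP-D3/TZVP in the gas phase (above the reactant as the data set optimised it on its own). For the balance of the two sides it gives a reaction energy of -56.5 kcal/mol in electronic energy at B3LYP-D3/TZVP in the gas phase (between the molecules of the two sides, each as the data set optimised it on its own). For the back reaction it gives a reverse barrier of 96.1 kcal/mol in electronic energy at B3LYP-D3/TZVP in the gas phase (above the product as the data set optimised it on its own).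

The verdicts can now be taken item by item. On the forming bond: the blind forecast of 2.30 Å for C2-C8 at the transition state came out 0.23 Å too short. On the breaking bond: the forecast of 2.05 Å for C2-N3 came out 0.21 Å too short. On the position of the saddle point: the blind forecast that the transition state would be central holds: the transition state is central. On the height: the blind forecast of 29.0 kcal/mol for the barrier in electronic energy at B3LYP-D3/TZVP in the gas phase (above the reactant as the data set optimised it on its own) came out 10.5 kcal/mol too low.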